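What did the forecaster have to go on? It had the drawn structures, the list of bonds that change, and the method; it had no energy, no distance and no bond order from any calculation. The reactant is `CC(C)=C(N)OO` and the product is `CC(C)/C(N)=[O+]\[O-]`, and with labels the step reads `C[C:9](C)=[C:5](N)[O:1][OH:3]>>C[CH:9](C)/[C:5](N)=[O+:1]\[O-:3]`.

What can anyone read off these drawings? H3 sits on the terminal oxygen O3 of the hydroperoxide group. The O3-H3 bond breaks, and the C9-H3 bond forms at the carbon that carries the two methyl groups. C5 bears the amino group and is joined to O1. In the product O1 is drawn with a positive formal charge and O3 with a negative one. The reacting atoms C9, C5, O1, O3 and H3 make a ring of five atoms at the transition state.

How did the forecast proceed from there? The forecaster reasoned that the product is the costlier of the two species. It reasoned that the amino group on C5 should ease this cost without removing it. From that, the forecaster concluded that the saddle point would lie late on the path, and it pictured H3 as already closer to C9 than to O3. For the barrier, the forecaster thought that the reverse transfer would itself need some activation, and it expected the forward barrier to be that activation plus the energy cost of the step. The two distances to H3 were guessed with the same late picture in mind.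

What has to be known to test this? The geometry of the saddle point comes before any energy. The calculation gives C9-H3 at 1.39 Å and O3-H3 at 1.30 Å at the transition state. The guess that H3 would already be closer to C9 than to O3 does not hold. For reference, the calculation gives an O3-H3 distance of 0.98 Å at the reactant end of the path, and it gives a C9-H3 distance of 1.10 Å at the product end of the path.

How far has each bond changed at that point? A convention is needed here: by bond order is meant the Wiberg bond order in the IAO basis, by charge the IAO charge. The calculation gives a bond order of 0.45 for C9-H3 at the transition state and a bond order of 0.41 for O3-H3. Expressed as progress, C9-H3 has covered 51% of the way to its product bond order, and O3-H3 has covered 52% of the way to its product bond order. On the two bonds side by side, at the transition state, O3-H3 and C9-H3 are about equally far along. The calculation also finds that along the path the bonds change in one stage. For the two ring bonds that meet at C5 the calculation gives a bond order of 1.21 for C5-C9 at the transition state and a bond order of 1.22 for C5-O1.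

Where does the charge go while H3 moves? On the migrating atom the calculation gives 0.34 e on H3 at the reactant end of the path and 0.24 e on H3 at the transition state. The carbon that receives it carries -0.04 e on C9 at the reactant end of the path and -0.21 e on C9 at the transition state.

How high is the climb? The convention for the energies has to be fixed: barriers are counted from the minimum at the reactant end of the path; unless something else is named they are given in electronic energy, in the gas phase, at B3LYP-D3(BJ)/def2-SVP. The calculation gives a barrier of 25.1 kcal/mol in electronic energy above the minimum at the reactant end of the path at B3LYP-D3(BJ)/def2-SVP in the gas phase. For the two ends of the path it gives a reaction energy of 9.0 kcal/mol in electronic energy between the minima at the two ends of the path at B3LYP-D3(BJ)/def2-SVP in the gas phase.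

Now the guesses, one at a time. On the barrier, the blind forecast of 30.0 kcal/mol for the barrier in electronic energy above the minimum at the reactant end of the path at B3LYP-D3(BJ)/def2-SVP in the gas phase came out 4.9 kcal/mol too high. On the place of the saddle point along the path, the blind forecast that the transition state would be late does not hold: the saddle point is central. On the bond that forms, the blind forecast of 1.33 Å for C9-H3 at the transition state came out 0.06 Å too short, which counts as a hit. On the bond that breaks, the forecast of 1.27 Å for O3-H3 came out 0.03 Å too short, which counts as a hit.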